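Look at this reaction with me, and ask what the forecaster thought first: `[CH3:9][C:4]([O:1][C:8](N1[C@@H](CO)C(Nc2ncccc21)=O)=[O:5])(C)C>>[CH2:9]=[C:4](C)C.N1([C:8]([OH:5])=[O:1])[C@H](C(=O)Nc2ncccc12)CO`. The reaction is a loss of isobutene from a tert-butyl carbamate. The forecaster pictured one concerted cyclic step.

You can read the bonds off the drawing. In the reactant, C4 bears two methyl groups and the methyl carbon C9, which carries H9. C4 is tied through O1 to the carbonyl carbon C8. That carbon carries O5 as its carbonyl oxygen and sits on a ring nitrogen. Between the two sides O5-H9 forms, and C4-O1 and C9-H9 break.

What did the forecaster make of this? It expected C4-O1 to stretch well ahead of the proton transfer. It reasoned that the transition state would resemble a tertiary carbocation paired with a carbamate anion. The forecaster argued that the tertiary centre at C4 would stabilise the developing positive charge and lower the barrier. It argued that charge separation in the gas phase would push the barrier up. The forecaster reasoned that nitrogen donation would make O5 a reasonably good base. It expected the pyridine ring and the lactam to weaken that donation and to help the departing carbamate carry negative charge. The forecaster concluded that these effects would nearly cancel. It reasoned that a barrier in electronic energy should sit above an activation energy, since zero-point energy would be left out.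

And the hydrogen? The forecaster reasoned that O5 would be strongly basic in an ion-pair-like structure. It expected H9 to lie roughly in the middle between C9 and O5, with the proton substantially transferred.

How high is the climb, then? Values are gas-phase electronic energy, measured from the minimum at the start of the path. OrbMol v2 (a neural network potential) produced both geometries and energies. The potential approximates ωB97M-V with def2-TZVPD. The electronic energies were corrected by a small network trained on like steps at the potential's target DFT level. The computation shows an activation barrier of 40.1 kcal/mol. The blind guess of 39.0 kcal/mol for the barrier lies 1.1 kcal/mol under the calculated value. For the step as a whole you have a reaction energy of 12.1 kcal/mol from the first minimum to the last, with the products still together as one complex. A single starting conformer lies behind the barrier.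

Now look at the transition state itself. GFN2-xTB provided the bond orders, of Wiberg's kind. For the bond between C4 and O1 you have C4-O1 of length 1.47 Å at the path's start and C4-O1 measuring 2.25 Å in the transition state. This saddle point carries a bond order of 0.16 for C4-O1. Further bonds show a bond order of 1.32 for C8-O5 and a bond order of 1.47 for O1-C8, along with a bond order of 1.37 for C4-C9. At H9 you find a bond order of 0.55 for C9-H9 and a bond order of 0.26 for O5-H9.

How long are the two bonds at H9? On the carbon side the calculation returns a C9-H9 length of 1.09 Å at the path's start, and next comes C9-H9 measuring 1.24 Å at the transition state. The forecast of 1.30 Å for C9-H9 is 0.06 Å longer than the calculated value. And on the oxygen side? The optimised structures have O5-H9 measuring 0.98 Å at the path's end and O5-H9 measuring 1.43 Å at the transition state. The guess of 1.33 Å for O5-H9 is 0.10 Å shorter than the calculated value. The electronic energies hold no zero-point energy, and a hydrogen moves in this step. The drawing leaves out a hydrogen bond from a hydroxyl hydrogen to O5, present at the start and at the saddle point.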